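What can be read off the structures before any number is asked for? The first partner is `C[CH:9]=[O:5]`: the carbonyl carbon C9 bears a methyl group and one hydrogen and is doubly bonded to O5. The second is `[H]/N=[CH:3]\[CH3:1]`: the imine carbon C3 is doubly bonded to a nitrogen that carries a hydrogen, it holds H3, and its neighbour C1 is a methyl carbon that holds H1. The products are `C[CH2:9][OH:5]` and `N=[C:3]=[CH2:1]`. Two hydrogens change owner. C9-H3 forms and O5-H1 forms. H3-C3 breaks and C1-H1 breaks. In the drawn products C9-O5 drops to a single bond and C1-C3 rises to a double bond. The reacting atoms C9, H3, C3, C1, H1 and O5 close a ring of six atoms at the transition state.

What would one expect from this alone? The forecaster pictured H3 as a hydride-like unit passing to the carbonyl carbon, and it pictured H1 as a proton-like unit passing to the oxygen. The forecaster reasoned that both hydrogens move within one cyclic arrangement, so that the path should run in a single stage. The forecaster judged the transfer out of the imine carbon to be the hard part, because the nitrogen was thought to pull density from that carbon. It reasoned that the cumulated product should be costly to make, so that the transition state should be late. The forecaster inferred that the breaking bond to H3 would then weaken ahead of the new one. The forecaster held that a cyclic double transfer is costly in itself, and it expected the making of the cumulene to add to the barrier.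

Before a point of the path can be read, two conventions have to be known. On the energies, what follows is electronic energy at B3LYP-D3(BJ)/def2-SVP in the gas phase wherever nothing else is named, with each barrier counted from the complex of the two partners. On the bonds, bond orders are Wiberg bond orders in the IAO basis.

Where do the two hydrogens stand between their old and new partners in the middle of the path? The calculation gives a point there: 49% into the stretch of the path in which the bonds change, the electronic energy at B3LYP-D3(BJ)/def2-SVP in the gas phase stands at 54.2 kcal/mol above the complex of the two partners; C9-H3 is 1.32 Å long (bond order 0.48), O5-H1 is 1.35 Å long (0.29), H3-C3 is 1.40 Å long (0.44), C1-H1 is 1.23 Å long (0.62). Where does the top lie? According to the calculation, the transition state lies at 55% of the stretch of the path in which the bonds change. On that position, the blind forecast that the transition state would be late does not hold: judged by how far the bond changes have come, the transition state is central.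

How high is that top? The calculation gives a barrier of 56.6 kcal/mol in electronic energy above the complex of the two partners at B3LYP-D3(BJ)/def2-SVP in the gas phase. With the second functional on the same geometry the calculation gives a barrier of 62.9 kcal/mol in electronic energy above the complex of the two partners at ωB97M-V/def2-TZVP//B3LYP-D3(BJ)/def2-SVP in the gas phase. On the height, the blind forecast of 45.0 kcal/mol for the barrier in electronic energy above the complex of the two partners at B3LYP-D3(BJ)/def2-SVP in the gas phase came out 11.6 kcal/mol too low.

What is left of the old bonds beyond the top? The thing to look at is each hydrogen's distance to the carbon it came from. The calculation gives a point on the product side: 76% into the stretch of the path in which the bonds change, the electronic energy at B3LYP-D3(BJ)/def2-SVP in the gas phase stands at 43.4 kcal/mol above the complex of the two partners; C9-H3 is 1.12 Å long (bond order 0.85), O5-H1 is 0.98 Å long (0.74), H3-C3 is 1.75 Å long (0.09), C1-H1 is 1.66 Å long (0.14).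

Does the path pause anywhere between its ends? On its shape, the blind forecast that the path would run in one stage holds: the path runs in one stage.

And which of the two bonds to H3 moves first? According to the calculation, H3-C3 is half changed at 49% of the stretch of the path in which the bonds change, and C9-H3 is half changed at 49% of that stretch. On the sequence, the blind forecast that H3-C3 would change before C9-H3 along the path stays open: the calculation does not settle it.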